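Student: How high is the barrier when the formyl group in `C=[C:7]=[C:8](C)[C@@:9](C)(N)[CH:1]=O` shifts from C9 to C7, and what does the transition state look like?

The forecaster thought at once of a formyl group shifting between two carbons that have a single atom between them. Let me retell that reasoning, and afterwards set the calculation next to it.

The drawn structures come before anything else. The labelled reaction is `C=[C:7]=[C:8](C)[C@@:9](C)(N)[CH:1]=O>>C=[C:7]([CH:1]=O)/[C:8](C)=[C:9](/C)N`. In the reactant the aldehyde carbon C1 is bonded to C9, a carbon that also bears a methyl group and an amino group. C9 is bonded to C8, which bears a methyl group and is one end of the allene, and C7 is the central carbon of the allene. In the product, `C=[C:7]([CH:1]=O)/[C:8](C)=[C:9](/C)N`, C1 is bonded to C7. C9-C1 breaks and C7-C1 forms. C8-C7 drops to a single bond, and C8-C9 rises to a double bond. The reacting atoms C1, C7, C8 and C9 make a ring of four atoms at the transition state.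

Now the forecast. The forecaster reasoned that the amino lone pair on C9 would push electron density into the breaking bond. It reasoned that the carbonyl oxygen could stabilise whatever charge gathers on C1. The forecaster argued that the central allene carbon should be the natural site for attack by an electrophilic carbon. The forecaster thought that a four-centre shift of a carbon atom would cost a good deal even with this help, so it expected a barrier that could be overcome. The forecaster judged that the gain in conjugation should pull the transition state toward the reactant side, while it thought that the tight ring would keep both partial bonds long and alike. From this the forecaster concluded that the transition state would be central, and it expected the breaking bond to be the shorter of the two.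

Next to that stands the calculation, geometry before energy. At the saddle point it gives 1.99 Å for C9-C1 and 2.00 Å for C7-C1 at the transition state. For the electronic picture one convention is needed: the charges are IAO charges and the bond orders are of Wiberg's kind, in the IAO basis, at B3LYP-D3(BJ)/def2-SVP on the data set's geometries. The calculation gives a bond order of 0.44 for C9-C1 at the transition state and a bond order of 0.45 for C7-C1. The two ring bonds that only change their order show a bond order of 1.28 for C8-C7 and a bond order of 1.17 for C8-C9. On how far each changing bond has come: C9-C1 stands at 54% of its change in bond order, and C7-C1 stands at 43% of its change in bond order. For the pair as a whole, on average the two forming and breaking bonds stand at 49% of their change in bond order. The charges the calculation gives are 0.20 e on C1, -0.10 e on C7 and 0.09 e on C9.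

Now your question about the height. A word on conventions: what follows is electronic energy at B3LYP-D3/TZVP in the gas phase wherever nothing else is named, with each barrier counted from the reactant as the data set optimised it on its own. The energies are the RGD1 data set's own, at B3LYP-D3/TZVP; the set assigned the saddle point to this reaction with a trained classifier and reports no path followed from it at a DFT level; bond orders and charges are ours, at B3LYP-D3(BJ)/def2-SVP on the data set's geometries. The data set lists this step in the opposite direction: the side told here as the reactant is the one that it lists as the product, and the barrier told here is counted from the data set's own energies of the saddle point and of that side. The calculation gives a barrier in electronic energy at B3LYP-D3/TZVP in the gas phase (above the reactant as the data set optimised it on its own) that comes to 54.3 kcal/mol. Between the two sides it gives a reaction energy of -17.7 kcal/mol in electronic energy at B3LYP-D3/TZVP in the gas phase (between the molecules of the two sides, each as the data set optimised it on its own). For the way back it gives a reverse barrier of 72.1 kcal/mol in electronic energy at B3LYP-D3/TZVP in the gas phase (above the product as the data set optimised it on its own).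

That leaves the verdicts, item by item. On the barrier: the blind forecast of 32.0 kcal/mol for the barrier in electronic energy at B3LYP-D3/TZVP in the gas phase (above the reactant as the data set optimised it on its own) was 22.3 kcal/mol too low. On the position of the saddle point: the blind forecast that the transition state would be central holds: the saddle point is central. On the breaking bond: the blind forecast of 2.05 Å for C9-C1 at the transition state was 0.06 Å too long, which counts as a hit. On the forming bond: the forecast of 2.20 Å for C7-C1 was 0.20 Å too long.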